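Exam question: describe the step drawn below, from its structures to its barrier.

What does the transition state of this step look like, and how high is its barrier?

The reaction as drawn is `c1ccccc1CO/N=C1\C[C@H](N([C@@H](c2ccc(cc2)Cl)[C@@H]1C)C[CH:8]=[CH2:4])c1ccc(Cl)cc1.[C:5](#[N+:3][O-:7])C1CCCCC1>>c1c(Cl)ccc(c1)[C@@H]1N(C[C@H:8]2[CH2:4][C:5](=[N:3][O:7]2)C2CCCCC2)[C@@H](C/C([C@H]1C)=N\OCc1ccccc1)c1ccc(Cl)cc1`. The reaction is a cycloaddition of a nitrile oxide to a terminal alkene.

In the substrate, C8 and C4 share the double bond. C4 is the terminal carbon, and C8 carries a methylene group joined to a ring nitrogen. That nitrogen belongs to a six-membered ring, and both of its ring neighbours bear a chlorophenyl group. In the cyclohexyl nitrile oxide, C5 bears the cyclohexyl ring and is triply bonded to N3, and N3 is bonded to O7. The formal charges are positive on N3 and negative on O7.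

Two bonds form between the partners: C4-C5 and C8-O7. In the product C4-C8 is a single bond and C5-N3 a double bond. The product holds a new five-membered ring. Both energies and geometries were produced by OrbMol v2, a neural network potential. The potential stands in for ωB97M-V/def2-TZVPD. Geometries and energies both include a correction from a small network trained on related steps at the potential's target DFT level.

How long are the two new contacts at the saddle point? This structure shows lengths of 2.17 Å for C4-C5 and 2.26 Å for C8-O7 in the transition structure. The new ring then has C4-C5 of length 1.51 Å in the path's last minimum and C8-O7 at 1.44 Å at the product end of the path.

Bond orders (Wiberg) and charges stem from GFN2-xTB. How much bond has each new contact gained? The optimised structure has a bond order of 0.27 for C4-C5 at the saddle and a bond order of 0.20 for C8-O7. And the bonds within the two partners? The computed values are a bond order of 1.68 for C4-C8, a bond order of 2.11 for C5-N3 and a bond order of 1.36 for N3-O7.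

In which direction does charge move between the partners? The substrate has given up electron density at the saddle point, and the cyclohexyl nitrile oxide has taken up electron density at the transition state.

Now the energy. The measure is gas-phase electronic energy, from the partners' complex. The computation returns a barrier that comes to 23.8 kcal/mol for this step. And where does the step end? The computation shows a reaction energy of -35.8 kcal/mol from one end of the path to the other. The barrier starts from one arrangement and conformer of the partners, and a lower one is not ruled out.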